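`[Pd+:2]([c:6]1c2c(ncn1)ncn2CC(=O)OCC)(<-[OH:3][B-:5](O)([c:1]1ccc(cc1)F)O)<-[P:4](c1ccccc1-c1ccccc1)(C(C)(C)C)C(C)(C)C`

We begin with what stays put on both sides of the arrow: the purine ring sits on Pd2 through C6, its ring nitrogen keeps the ethyl ester arm, and O3 bridges Pd2 and B5. The step on our board reads `[Pd+:2]([c:6]1c2c(ncn1)ncn2CC(=O)OCC)(<-[OH:3][B-:5](O)([c:1]1ccc(cc1)F)O)<-[P:4](c1ccccc1-c1ccccc1)(C(C)(C)C)C(C)(C)C>>[Pd:2]([c:1]1ccc(F)cc1)(<-[OH:3][B:5](O)O)([c:6]1ncnc2c1n(CC(OCC)=O)cn2)<-[P:4](C(C)(C)C)(c1c(cccc1)-c1ccccc1)C(C)(C)C`. What happens here is the transmetalation of an aryl boronate to palladium. Pd2 carries biphenylyl di-tert-butylphosphine through P4. Energies and structures stem from the neural network potential OrbMol v2. On boron we read the para-fluorophenyl ring through C1, then O3, then a pair of hydroxyl groups. C1 already touches Pd2 at the start, though the drawing shows no bond between the two, and C1 leaves B5 for Pd2.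

The forecaster began from the charge: a cationic palladium holding an electron-poor purinyl group looked strongly electrophilic, while the tetrahedral, electron-rich boron seemed ready to release its aryl group. The fluorine, a mild withdrawing group whose para donation partly offset that pull, seemed to leave the ipso carbon fairly nucleophilic. With the aryl already in reach of the metal, the forecaster saw little reorganisation ahead, only a shift through the ring of Pd2, O3, B5 and C1 in which the aryl slid onto the metal while boron relaxed towards neutral, trigonal boric acid. The main cost, in the forecaster's view, lay in the strain of that small ring and in the resistance of the phosphine to a short bond opposite it, with the tert-butyl groups and the biaryl also crowding the rotating aryl. Charge neutralisation within the complex argued the other way, and the forecaster judged the end to lie downhill and the barrier to be modest. The saddle point was pictured as early to middling, with the forming bond still well stretched beyond its final value, the more so with the phosphine opposite, and the breaking bond only partly stretched.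

Gas-phase electronic energy is meant, measured from the starting form, unless said otherwise. We find an 11.6 kcal/mol barrier in electronic energy and a barrier of 9.9 kcal/mol in free energy at 298 K, Grimme's treatment of low modes. The path was traced from a single initial conformer. The guess for the barrier in electronic energy, 9.0 kcal/mol, turned out 2.6 kcal/mol too low. The end lies at -0.1 kcal/mol in electronic energy against the start, which counts as level, and the free energy of the step at 298 K comes to -1.6 kcal/mol. The potential imitates ωB97M-V with def2-TZVPD. Now we put the geometry on the board, starting with the bond that forms. In the first minimum Pd2-C1 is 2.33 Å, at the saddle point 2.14 Å, in the second minimum 2.04 Å. The forecast of 2.27 Å for the forming bond at the saddle point turned out 0.13 Å too long. We turn to the bond that breaks. In the first minimum C1-B5 is 1.66 Å, at the saddle point 2.02 Å. The forecast of 1.82 Å for the breaking bond at the transition state lay 0.20 Å too short. Next we follow the atoms of the bridge as the aryl crosses. B5-O3 is 1.46 Å in the transition state, against 1.54 Å in the first minimum and 1.40 Å in the second minimum. In the first minimum Pd2-O3 is 2.14 Å, at the saddle point 2.17 Å. Then we step back and look at the whole metal centre. At the saddle point C1 stands opposite P4, and O3 opposite C6, and the angle P4-Pd2-C1 is 171° at the saddle and 168° in the second minimum. The angle C6-Pd2-C1 is 98° in the first minimum, 86° in the transition structure and 80° in the second minimum. In the first minimum Pd2-P4 is 2.32 Å, at the saddle point 2.38 Å, in the second minimum 2.44 Å. That completes our walk along this path. No further arrangement of the groups round palladium was computed.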